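A chain of six carbons with an alkene at each end: the forecaster thought at once of a thermal shift in a diene. I follow that thought along the drawn structures.

I start from `C[C@@:6](C(F)F)([CH2:4][CH:7]=[CH2:3])[CH:2]=[CH2:5]`. The chain runs C5, C2, C6, C4, C7, C3. The sigma bond in its middle is C4-C6, and it breaks. The two alkene ends meet, and C3-C5 forms. The product is `C/[C:6](C(F)F)=[CH:2]\[CH2:5][CH2:3][CH:7]=[CH2:4]`. C6 bears a methyl group, a difluoromethyl group and the vinyl group. The reacting atoms make a ring of six at the saddle point, in the boat shape.

Now the forecaster's reasoning, step by step. The forecaster reasoned that the heavy substitution at C6 should weaken the bond to C4. It reasoned that the same substitution would push the saddle point toward two weakly coupled allyl fragments. Both changing distances should therefore be long, and the forming one was expected to be a little longer than the breaking one. The forecaster judged that the difluoromethyl group would shift the barrier only slightly. The forecaster argued that the boat would cost extra over a chair, through eclipsing and through repulsion between the inner carbons C2 and C7. On top of a parent barrier that it thought rather high, it expected a correspondingly high value. The forecaster pictured the bonds as partly made and partly broken, and it assumed only a mild energy release. The saddle point should then lie in the middle of the path.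

I turn to the calculation, geometry to begin with. I take the bond between the alkene ends. The optimised saddle point has a C3-C5 distance of 2.30 Å at the transition state. On this contact, the forecast of 2.25 Å for C3-C5 is 0.05 Å shorter than the calculated value and counts as a hit. Next the sigma bond at C6. It starts from a C4-C6 distance of 1.56 Å at the reactant end of the path. At the top of the path I find a C4-C6 distance of 2.28 Å at the transition state. The forecast of 2.18 Å for C4-C6 is 0.10 Å shorter than the calculated value and counts as a hit.

How high is the climb? A convention comes in here: barriers are counted from the reactant at its lowest located minimum; unless something else is named they are given in electronic energy, in the gas phase, at PBE0-D3(BJ)/def2-TZVP//B3LYP-D3(BJ)/def2-SVP. The boat path comes with a barrier in electronic energy above the reactant at its lowest located minimum at PBE0-D3(BJ)/def2-TZVP//B3LYP-D3(BJ)/def2-SVP in the gas phase that comes to 41.0 kcal/mol. For that height, the blind forecast of 37.0 kcal/mol for the barrier in electronic energy above the reactant at its lowest located minimum at PBE0-D3(BJ)/def2-TZVP//B3LYP-D3(BJ)/def2-SVP in the gas phase lies 4.0 kcal/mol under the calculated value.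

Where on the path does the saddle point sit? I need bond orders for that, and the charges are IAO charges and the bond orders are of Wiberg's kind, in the IAO basis, at B3LYP-D3(BJ)/def2-SVP. Bond by bond, C3-C5 has made 35% of its change in bond order at the transition state, and C4-C6 has made 63% of its change in bond order. Across the pair, the two forming and breaking bonds have made 49% of their change in bond order on average. As to the position, the blind forecast that the transition state would be central holds: the transition state is central.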